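`C[C@@:5]1(C(F)(F)F)[CH:9]=[CH:6][C:4]1=O`

How high is the barrier to opening this four-membered ring, and how much does that number depend on the level of theory?

The bond that has to break is C4-C5 in `C[C@@:5]1(C(F)(F)F)[CH:9]=[CH:6][C:4]1=O>>C/[C:5](C(F)(F)F)=[CH:9]/[CH:6]=[C:4]=O`, and no new bond joins atoms that were apart. The other changes happen between atoms already bonded: C9-C5 rises to a double bond, C4-C6 rises to a double bond, and C6-C9 drops to a single bond. Read the left side slowly. C4 carries the oxygen, C5 carries the methyl and the trifluoromethyl group, and the ring holds four atoms: C4, C5, C9 and C6. On the right the ring is gone, and an open chain runs from C5 through C9 and C6 to C4 and its oxygen.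

As drawn, from left to right, this step is an electrocyclic ring opening of a cyclobutenone to a vinylketene.

Your question needs a place to start. The saddle point and the minima on both sides were optimised at B3LYP-D3(BJ)/def2-SVP in the gas phase, and each other level here is a single point on those geometries. What does each move to another level do to the barrier? What barrier stands at each level? And what reaction energy goes with each?

For what comes now, energies are given in electronic energy at B3LYP-D3(BJ)/def2-SVP in the gas phase and a barrier is counted from the reactant at its lowest located minimum, unless something else is named.

Start with the moves, one at a time. Take this one:  going from B3LYP-D3(BJ)/def2-SVP to B3LYP/6-31G(d)//B3LYP-D3(BJ)/def2-SVP, in electronic energy in the gas phase, moves the barrier, counted from the reactant at its lowest located minimum, by 0.2 kcal/mol: the two values count as about the same. Now look at the dispersion term by itself: at B3LYP-D3(BJ)/def2-SVP, in electronic energy, the D3(BJ) dispersion term moves the barrier, counted from the reactant at its lowest located minimum, by 0.2 kcal/mol: the two values count as about the same. Next, on the same geometries, going from B3LYP-D3(BJ)/def2-SVP to B3LYP-D3(BJ)/def2-TZVP//B3LYP-D3(BJ)/def2-SVP, in electronic energy in the gas phase, lowers the barrier, counted from the reactant at its lowest located minimum, by 1.7 kcal/mol. Two further levels remain. Going from B3LYP-D3(BJ)/def2-SVP to M06-2X/6-31G(d)//B3LYP-D3(BJ)/def2-SVP, in electronic energy in the gas phase, raises the barrier, counted from the reactant at its lowest located minimum, by 3.9 kcal/mol. And the remaining move is this: going from B3LYP-D3(BJ)/def2-SVP to ωB97X-D/def2-TZVP//B3LYP-D3(BJ)/def2-SVP, in electronic energy in the gas phase, raises the barrier, counted from the reactant at its lowest located minimum, by 4.2 kcal/mol.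

With those moves in hand, what are the barriers themselves? The barrier in electronic energy above the reactant at its lowest located minimum in the gas phase, always with the saddle point and the minima on both sides as optimised at B3LYP-D3(BJ)/def2-SVP, comes to 25.6 kcal/mol at B3LYP-D3(BJ)/def2-SVP, 25.8 kcal/mol at B3LYP/6-31G(d), 25.8 kcal/mol at B3LYP/def2-SVP, 23.9 kcal/mol at B3LYP-D3(BJ)/def2-TZVP, 29.5 kcal/mol at M06-2X/6-31G(d) and 29.8 kcal/mol at ωB97X-D/def2-TZVP.

Now the reaction energies, taken level by level in the same order, with the level of the geometries at the head. The calculation arrives at a reaction energy that comes to -6.2 kcal/mol in electronic energy between the reactant and the product, each at its lowest located minimum at B3LYP-D3(BJ)/def2-SVP in the gas phase, and beside it stands a reaction energy that comes to -6.5 kcal/mol in electronic energy between the reactant and the product, each at its lowest located minimum at B3LYP/6-31G(d)//B3LYP-D3(BJ)/def2-SVP in the gas phase. The next pair is a reaction energy that comes to -7.4 kcal/mol in electronic energy between the reactant and the product, each at its lowest located minimum at B3LYP/def2-SVP//B3LYP-D3(BJ)/def2-SVP in the gas phase and a reaction energy that comes to -8.8 kcal/mol in electronic energy between the reactant and the product, each at its lowest located minimum at B3LYP-D3(BJ)/def2-TZVP//B3LYP-D3(BJ)/def2-SVP in the gas phase. The remaining pair is a reaction energy that comes to -2.6 kcal/mol in electronic energy between the reactant and the product, each at its lowest located minimum at M06-2X/6-31G(d)//B3LYP-D3(BJ)/def2-SVP in the gas phase and a reaction energy that comes to -3.3 kcal/mol in electronic energy between the reactant and the product, each at its lowest located minimum at ωB97X-D/def2-TZVP//B3LYP-D3(BJ)/def2-SVP in the gas phase.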